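What can you say about this barrier before anything is computed for this molecule? Begin with the drawings. The reactant is `C[N:7](C)[C@@H:5](C)[CH2:6][O:2]N`, the product `C[N:7](C)[CH2:6][C@@H:5](C)[O:2]N`. Look at the two carbons in the middle. In the reactant, C5 carries a methyl group and the dimethylamino nitrogen N7, while the methylene carbon C6 holds the oxygen O2, which in turn bears an amino group. In the product the two heteroatoms have changed places. O2 now stands on C5, and N7 stands on C6.

Which bonds does that take? Read them off. C6-N7 forms and C5-O2 forms. C6-O2 breaks and C5-N7 breaks. That makes two new bonds and two lost ones, with the carbon-carbon link between C5 and C6 kept on both sides. How are the reacting atoms arranged at the saddle point? N7, C5, C6 and O2 form a ring of four atoms there.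

Now you need an energy, and with it a convention: unless something else is named, an energy here is an electronic energy at ωB97M-V/def2-TZVP on geometries from B3LYP-D3(BJ)/def2-SVP in the gas phase, and a barrier is counted from the minimum at the reactant end of the path. How high is the climb for this swap? For this molecule the calculation finds a barrier of 79.9 kcal/mol in electronic energy above the minimum at the reactant end of the path at ωB97M-V/def2-TZVP//B3LYP-D3(BJ)/def2-SVP in the gas phase. And where does the product end lie? The two ends of the path give a reaction energy of -3.8 kcal/mol in electronic energy between the minima at the two ends of the path at ωB97M-V/def2-TZVP//B3LYP-D3(BJ)/def2-SVP in the gas phase.

Now step back to the opening question and set that result aside for a moment. What do you have in hand, apart from the drawings? You have relatives of this reaction, collected into a class.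

The members of the class share this much: C6-N7 and C5-O2 form, and C6-O2 and C5-N7 break, from one reactant molecule, in the RGD1 data set, computed anew at B3LYP-D3(BJ)/def2-SVP. Nothing else is shared by rule. The numbers of the class are counted over the 52 reactions of this class from the RGD1 data set that we have computed anew, each with a path of our own that joins its two ends.

What does that collection offer as an anchor? It has a median barrier of the class of 80.5 kcal/mol in electronic energy above the minimum at the reactant end of the path. Beside it stands a median reaction energy of the class of 0.1 kcal/mol in electronic energy. That median is not our molecule's own barrier; the card's number for our molecule is a separate thing. How did that go here? In the test, the class card's estimate of 80.6 kcal/mol for the barrier in electronic energy above the minimum at the reactant end of the path at ωB97M-V/def2-TZVP//B3LYP-D3(BJ)/def2-SVP in the gas phase, made without this reaction, came out 0.7 kcal/mol too high. How good is such a card over its own collection? The check yields a mean absolute error of 4.8 kcal/mol for the card's own estimate of the barrier in electronic energy (the median of the other members), each member left out in turn, and for 31% of the members the left-out estimate lies within two kcal/mol of the calculated barrier.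

The same game can be played with the lengths. Take the nitrogen's new bond. The spread in the collection runs from a 10th-percentile C6-N7 length of 1.56 Å at the transition states of the class to a 90th-percentile C6-N7 length of 2.26 Å. For the departing oxygen you find a median C6-O2 length of 2.32 Å. What does our own saddle point look like? The optimised structure has C6-N7 at 1.67 Å and C5-O2 at 2.39 Å and C6-O2 at 2.19 Å and C5-N7 at 1.72 Å at the transition state. Now hold the card against these four values, one bond at a time. On the nitrogen side, the class card's estimate of 1.69 Å for C6-N7 at the transition state, made without this reaction, came out 0.02 Å too long, and the class card's estimate of 1.68 Å for C5-N7 at the transition state, made without this reaction, came out 0.04 Å too short. On the oxygen side, the class card's estimate of 2.27 Å for C5-O2 at the transition state, made without this reaction, came out 0.12 Å too short, and the class card's estimate of 2.32 Å for C6-O2 at the transition state, made without this reaction, came out 0.13 Å too long.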